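The forecaster thought of one single step at the first look at the structures. The drawing has these reactants and products: `C1C(C2[C@@]([C@H](C([OH:5])(C)C)C=1)([C@H](C)C[C@@H](O)C=2)C)=O.c1[n+:7]([C:6](C)=O)ccc(N(C)C)c1.CC(=O)[O-:3]>>C[C:6](=O)[O:5]C(C)([C@H]1[C@@]2(C(C(=O)C=C1)=C[C@H](O)C[C@H]2C)C)C.C(=O)([OH:3])C.c1c(cc[n:7]c1)N(C)C`. The forecaster saw the structures, the changing bonds, the method and what was asked, but no number.

What happens here is an acyl transfer from an acyl pyridinium ion to an alcohol, with a carboxylate taking the proton.

In the reactants H5 sits on O5, C6 is the acetyl carbon on the ring nitrogen N7, and O3 belongs to the acetate. In the products O5 carries the acetyl group, the former H5 sits on O3, and N7 is a neutral ring nitrogen. O5-C6 and H5-O3 form; C6-N7 and O5-H5 break.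

How high should the barrier be? The forecaster pictured a tight ion pair in the gas phase. That arrangement should be strongly stabilised, and the transition state would keep much of the attraction. The dimethylamino group should temper the electrophilicity of C6 and strengthen C6-N7. The forecaster reasoned that the tertiary oxygen would have a hard approach to C6. These effects should raise the barrier above that of a simple alcohol. The forecaster argued that charge would be neutralised and that the step would be strongly downhill, so the barrier should come down again.

What of the lengths at the transition state? The forecaster reasoned that O5 would become a good nucleophile only once the acetate had taken much of the proton. O5-H5 should be stretched well beyond a normal hydroxyl length. The proton should be shared and lean toward neither oxygen. O5-C6 was expected to be long next to a finished ester single bond.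

What do the energies say? The origin of geometries and energies is OrbMol v2, a neural network potential. The potential approximates ωB97M-V/def2-TZVPD. Each electronic energy holds a correction from a small network trained on related steps at the potential's target DFT level. Barriers count from the starting minimum, as gas-phase electronic energy; in that minimum the molecules lie together as one complex. The energy balance of the step comes out as an energy of reaction of -16.8 kcal/mol between the two end minima, where the products stay together as one complex. The calculation finds a barrier that comes to 12.1 kcal/mol; the blind forecast of 15.0 kcal/mol for the barrier lay 2.9 kcal/mol too high. The barrier counts from one arrangement and conformer of the partners, and a lower one may exist.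

Where does H5 sit at the transition state? The Wiberg bond orders stem from GFN2-xTB. The hydroxyl group of the substrate comes with O5-H5 of length 1.00 Å at the path's start. The saddle point has an O5-H5 length of 1.43 Å at the transition state; the forecast of 1.20 Å for O5-H5 came out 0.23 Å too short. For the acetate oxygen the computed geometries give H5-O3 at 0.97 Å at the path's end and H5-O3 at 1.07 Å at the transition state. Around H5 stand a bond order of 0.21 for O5-H5 and a bond order of 0.62 for H5-O3. By both length and bond order the proton leans toward O3, against the guess that it would lean toward neither oxygen.

What of the carbon-nitrogen bond? The acetyl dimethylaminopyridinium comes with C6-N7 of length 1.45 Å at the reactant end of the path. The transition state carries C6-N7 at 1.52 Å in the transition structure and a bond order of 0.84 for C6-N7.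

The remaining question is the ester bond itself. The product ester carries O5-C6 measuring 1.36 Å at the product end. The saddle point shows a bond order of 0.33 for O5-C6. The computed structure shows O5-C6 at 2.00 Å in the transition state; the forecast of 1.70 Å for O5-C6 turned out 0.30 Å too short. Zero-point energy is left out of the electronic energies, while a hydrogen moves in this step. At the end of this path the pyridine has left the carbon; a shallow tetrahedral adduct on the way is not ruled out at the reference level.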